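In `C[BH-:8](C)[O+:4]=[CH:9]Cc1cccc(C(F)(F)F)c1>>C[B:8](C)[O:4][CH2:9]Cc1cccc(C(F)(F)F)c1` the bond to be made is H8-C9 and the bond to be broken is B8-H8. As drawn, from left to right, this step is a hydride shift from boron to carbon in the Lewis adduct of a borane and a carbonyl compound. The reactant `C[BH-:8](C)[O+:4]=[CH:9]Cc1cccc(C(F)(F)F)c1` has the boron atom B8 at the centre of four neighbours: two methyl groups, H8 and O4. B8 bears a formal negative charge and O4 a formal positive charge; the two cancel, and the molecule is neutral overall. O4 stands between B8, joined to it by a single bond, and C9, joined to it by a double bond. Along the chain of reacting atoms the order runs H8, B8, O4, C9, and H8 starts three bonds from C9. C9 holds one hydrogen of its own and a methylene group, which links it to a benzene ring; a trifluoromethyl group stands on that ring, meta to the carbon that bears the methylene group. In the product `C[B:8](C)[O:4][CH2:9]Cc1cccc(C(F)(F)F)c1`, an isomer of the reactant, the former H8 stands on C9, and C9-O4 drops to a single bond. C9 then has four single bonds: to O4, the former H8, its own hydrogen and the methylene group. B8 has three neighbours, and O4 has two, B8 and C9. Neither B8 nor O4 carries a formal charge in the product. Nothing was optimised in a solvent model: the gas-phase geometries are kept, and the energy in such a model is computed on them as they are; all barriers rest on electronic energies from B3LYP-D3(BJ)/def2-SVP; as its zero a barrier has the reactant at its lowest located minimum. For this step a barrier of 11.3 kcal/mol in the gas phase stands beside one of 13.8 kcal/mol in a conductor-like polarizable continuum model of acetonitrile; that makes a shift of +2.5 kcal/mol. In the class as counted, 257 steps, eight of ten shifts lie from +2.0 kcal/mol to +3.4 kcal/mol, around a median of +2.8 kcal/mol; this step belongs to those counted and lies within that span. If a further step of this class is in question, the barrier in the conductor-like model of acetonitrile is estimated as the one in the gas phase plus 2.8 kcal/mol, in most cases within 0.8 kcal/mol, the farthest that the span runs from its median; the margin tells how well the one medium's barrier can stand in for the other's, nothing on the continuum model's accuracy. On the present step 11.3 kcal/mol plus 2.8 kcal/mol comes out at 14.1 kcal/mol, and the calculation in the conductor-like model of acetonitrile has 13.8 kcal/mol; the two lie 0.3 kcal/mol apart, inside the margin; without the 2.8 kcal/mol of the rule the gap is 2.5 kcal/mol.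

How often such an estimate holds was counted on some computed cases of the class; for further cases it may hold less often.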